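The ring of `CCC[C:8]1=[CH:5][CH2:4][S:9](=O)(=O)[CH2:3]1` has five atoms. The sulfur S9 carries two oxygens and is flanked by the methylene carbons C3 and C4. C3 is joined to C8, which bears a propyl group, and C4 is joined to C5, which bears one hydrogen; C8 and C5 share the ring double bond. In the step, C3-S9 and C4-S9 break, and `O=S=O` leaves `[CH2:4]=[CH:5][C:8](=[CH2:3])CCC` behind. C4-C5 and C8-C3 rise to double bonds, while C5-C8 drops to a single bond.

The forecaster pictured a concerted cheletropic extrusion, with both carbon-sulfur bonds breaking together. It reasoned that the two bonds would behave alike, with sulfur tied to a methylene carbon at each end. The propyl group on C8 was thought to play a minor part. The forecaster argued that the sulfonyl oxygens would weaken and polarize the carbon-sulfur bonds. It concluded that the barrier would be that of a ring of this kind with only a remote alkyl substituent. For the overall energy, the forecaster reasoned that two carbon-sulfur sigma bonds would be traded for one additional carbon-carbon pi bond, the gain of conjugation and the relaxation of the departing molecule. It judged this trade to be uphill in electronic energy.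

What follows is electronic energy at ωB97M-V/def2-TZVP on geometries from B3LYP-D3(BJ)/def2-SVP in the gas phase wherever nothing else is named, with each barrier counted from the reactant at its lowest located minimum. The step faces a barrier of 34.8 kcal/mol in electronic energy above the reactant at its lowest located minimum at ωB97M-V/def2-TZVP//B3LYP-D3(BJ)/def2-SVP in the gas phase. As to the height of the climb, the blind forecast of 35.0 kcal/mol for the barrier in electronic energy above the reactant at its lowest located minimum at ωB97M-V/def2-TZVP//B3LYP-D3(BJ)/def2-SVP in the gas phase lies 0.2 kcal/mol over the calculated value and counts as a hit. The same saddle point carries a barrier of 32.8 kcal/mol in electronic energy with zero-point energy above the reactant at its lowest located minimum at ωB97M-V/def2-TZVP//B3LYP-D3(BJ)/def2-SVP in the gas phase. The next kind of energy brings a barrier of 33.2 kcal/mol in enthalpy above the reactant at its lowest located minimum at ωB97M-V/def2-TZVP//B3LYP-D3(BJ)/def2-SVP in the gas phase.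

The free energy of activation is the free-energy difference between the saddle point and the reactant, the quantity that sets the rate of the step. The calculation assigns the step a barrier of 32.2 kcal/mol in free energy (harmonic, 1 atm) above the reactant at its lowest located minimum at ωB97M-V/def2-TZVP//B3LYP-D3(BJ)/def2-SVP in the gas phase. The treatment of the low modes comes next, with a barrier of 32.2 kcal/mol in free energy (low modes after Grimme, 1 atm) above the reactant at its lowest located minimum at ωB97M-V/def2-TZVP//B3LYP-D3(BJ)/def2-SVP in the gas phase. The change of standard state then brings a barrier of 32.2 kcal/mol in free energy (low modes after Grimme, 1 M) above the reactant at its lowest located minimum at ωB97M-V/def2-TZVP//B3LYP-D3(BJ)/def2-SVP in the gas phase.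

There remains the energy of the whole step. Reactant and products stand apart by a 19.3 kcal/mol reaction energy in electronic energy between the separate, relaxed molecules of the two sides at ωB97M-V/def2-TZVP//B3LYP-D3(BJ)/def2-SVP in the gas phase. The blind forecast of 18.0 kcal/mol for the reaction energy in electronic energy between the separate, relaxed molecules of the two sides at ωB97M-V/def2-TZVP//B3LYP-D3(BJ)/def2-SVP in the gas phase lies 1.3 kcal/mol under the calculated value and counts as a hit.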